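Let's start with what you can see in the drawing, before any energy comes in. Look at `C[C:8]1=[N+:1]([O-:5])CCC1`. C8 carries a methyl group and sits in a five-membered ring, where it is doubly bonded to N1. N1 bears a formal positive charge and holds O5, which bears a formal negative charge. What flanks the reacting atoms on this side? A methyl group on C8, and the ring's methylene groups on C8 and on N1. Now look at `[CH:4]#[C:9]COC(=O)OC`. C4 is the end of the triple bond and carries a hydrogen. C9 carries a methylene group, and that group leads through an oxygen to a methyl carbonate.

Here is the step as drawn: `C[C:8]1=[N+:1]([O-:5])CCC1.COC(=O)OC[C:9]#[CH:4]>>COC(=O)OC[C:9]1=[CH:4][O:5][N:1]2CCC[C@:8]21C`. The step drawn here, read from left to right, is a 1,3-dipolar cycloaddition of a nitrone to an alkyne. Which bonds must change? Two bonds form, C8-C9 and O5-C4. C8-N1 drops to a single bond, and C9-C4, triple on the left, stands double on the right. At the saddle point the reacting atoms form a ring of five atoms.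

That saddle point and the minima on both sides were optimised at B3LYP-D3(BJ)/def2-SVP, and every other level is a single point on those geometries. Two questions are open now. What does a change to another level do to the barrier? And how high is the barrier at each level? The level is B3LYP-D3(BJ)/def2-SVP in the gas phase, the energies are given in electronic energy and a barrier is counted from the separated molecules, unless something else is named.

Take the shifts one level at a time, with the geometry's own level as your starting point. Going from B3LYP-D3(BJ)/def2-SVP to B3LYP/6-31G(d)//B3LYP-D3(BJ)/def2-SVP, in electronic energy in the gas phase, raises the barrier, counted from the separated molecules, by 10.0 kcal/mol. What about the remaining level? Going from B3LYP-D3(BJ)/def2-SVP to ωB97X-D/def2-TZVP//B3LYP-D3(BJ)/def2-SVP, in electronic energy in the gas phase, raises the barrier, counted from the separated molecules, by 8.4 kcal/mol. Now for the barriers themselves, in that same order, with the geometry's own level in front. On the geometries optimised at B3LYP-D3(BJ)/def2-SVP, the saddle point's and those of the minima on both sides, the barrier in electronic energy above the separated molecules in the gas phase comes to 5.6 kcal/mol at B3LYP-D3(BJ)/def2-SVP, 15.6 kcal/mol at B3LYP/6-31G(d) and 14.0 kcal/mol at ωB97X-D/def2-TZVP.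

What about the two ends of the step, the relaxed molecules on each side? Start again with the geometry's own level: the step comes with a reaction energy of -50.7 kcal/mol in electronic energy between the separate, relaxed molecules of the two sides at B3LYP-D3(BJ)/def2-SVP in the gas phase. Next in the order stands a reaction energy of -42.2 kcal/mol in electronic energy between the separate, relaxed molecules of the two sides at B3LYP/6-31G(d)//B3LYP-D3(BJ)/def2-SVP in the gas phase. The remaining level gives a reaction energy of -47.7 kcal/mol in electronic energy between the separate, relaxed molecules of the two sides at ωB97X-D/def2-TZVP//B3LYP-D3(BJ)/def2-SVP in the gas phase.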